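Take the bonds in `C[S@:6](=O)[O:8][CH2:3][C:2]#[C:1]c1cccnc1>>C[S@:6](=O)(=[O:8])[C:1](c1cccnc1)=[C:2]=[CH2:3]` by their labels. C1-S6 forms. C3-O8 breaks. As drawn, from left to right, this step is a [2,3] rearrangement of a propargyl sulfinate to an allenyl sulfone. What is the reactant? It is the propargyl sulfinate: S6 carries a methyl group, one doubly bonded oxygen and O8, and O8 is singly bonded to the methylene carbon C3. From C3 the chain runs to C2 and on to C1, with a triple bond between C2 and C1, and C1 carries a pyridine ring through the carbon meta to the ring nitrogen. And the product? It is the allenyl sulfone: S6 has two doubly bonded oxygens, one of them O8, beside the methyl group and C1. C1 holds S6, C2 and the pyridine ring, and C3 is a terminal methylene end. What do you do with the bonds in the chain? C2-C3 rises to a double bond, C1-C2, triple in the reactant, is a double bond in the product, and O8-S6 gains double-bond character. At the saddle point the reacting atoms S6, O8, C3, C2 and C1 form a ring of five atoms. The barriers told here are electronic energies, all at B3LYP-D3(BJ)/def2-SVP; the structures are the gas-phase ones throughout, and a solvent model is laid on them in single-point calculations; a barrier is counted from the reactant at its lowest located minimum. This step's barrier is 34.0 kcal/mol in the gas phase and 32.6 kcal/mol in a conductor-like polarizable continuum model of toluene, and the shift is -1.4 kcal/mol. Among the steps counted for the class, 79 in all, this change of medium moves the barrier by -1.0 kcal/mol in the median; -1.6 kcal/mol to -0.7 kcal/mol covers eight of ten steps; this step belongs to those counted and lies within that span. With a further step of the class in view, the barrier in the gas phase less 1.0 kcal/mol serves as the estimate of the one in the conductor-like model of toluene; that estimate has a margin of 0.6 kcal/mol (so far does the span reach from its median); the margin is as wide as the shift scatters in the class and says nothing of a model's accuracy; with 0.6 kcal/mol of margin on 1.0 kcal/mol, eight cases of ten share the sign of the shift, while its size runs from -1.6 kcal/mol to -0.7 kcal/mol. With this step's own numbers the rule reads 34.0 kcal/mol less 1.0 kcal/mol, or 33.0 kcal/mol; computed in the conductor-like model of toluene, the barrier is 32.6 kcal/mol, a distance of 0.4 kcal/mol, inside the margin; had nothing been taken off, 1.4 kcal/mol would lie between the two. A basis as small as def2-SVP describes oxidised sulfur poorly. With the geometries unchanged, a better level, ωB97M-V/def2-TZVP, gives this step a gas-phase barrier of 28.0 kcal/mol.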